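The bonds to be made and broken are named here by the atom labels of the step as drawn: `Cl[C:1]#[N+:8][O-:6].COC(=O)[C:3]#[C:5]C(F)(F)F>>COC(=O)[c:3]1[o:6][n:8][c:1](Cl)[c:5]1C(F)(F)F`. The step drawn here, read from left to right, is a 1,3-dipolar cycloaddition of a nitrile oxide to an alkyne. On the left stand two molecules. The nitrile oxide is a three-atom chain of C1, N8 and O6, with chlorine on C1, a formal positive charge on N8 and a formal negative charge on O6. Its partner is a methyl ester of an alkyne, whose two alkyne carbons are C3, bearing the ester group, and C5, bearing the trifluoromethyl group. On the right stands one molecule, an isoxazole, a five-membered ring with one oxygen and one nitrogen as neighbours and no formal charges. Two bonds are new on the product side: C1-C5 joins the chlorine-bearing carbon to the carbon with the trifluoromethyl group, and O6-C3 joins the oxygen end of the nitrile oxide to the carbon with the ester group. The chlorine and the trifluoromethyl group thus stand on adjacent ring carbons, and the ester group stands on the ring carbon bonded to oxygen. No connection between two atoms is gone on the product side. What is gone is two triple bonds: C1-N8 and C5-C3 are each drawn triple on the left and double in the ring. Each reaction energy is the difference between the separate, relaxed molecules of the two sides: what the product side has, less what the reactant side has; in this class two molecules become one; energies, geometries and harmonic frequencies alike come from B3LYP-D3(BJ)/def2-SVP, gas phase. A correction of +4.1 kcal/mol leads from this step's reaction energy of -92.9 kcal/mol in electronic energy to -88.8 kcal/mol with zero-point energy. Every vibration keeps some energy even at absolute zero, its zero-point energy; two molecules end as one, so free motion has turned into further vibrations, and the product side holds more zero-point energy. Over all 22,029 computed steps in which two molecules become one, whatever their class, none larger than 28 non-hydrogen atoms, the corrections have their median at +4.5 kcal/mol; +3.4 kcal/mol to +5.6 kcal/mol holds four in five; a step of an unknown class can go by this: add 4.5 kcal/mol to its electronic reaction energy, give or take 1.1 kcal/mol. That margin comes from the classes counted, most of them cycloadditions, and holds less often outside them. In this one class 231 steps are counted: median correction +4.7 kcal/mol, four fifths of them between +3.9 kcal/mol and +5.1 kcal/mol; this step lies inside that range. The finer rule puts the reaction energy with zero-point energy of a further step of the class at its electronic reaction energy plus 4.7 kcal/mol, margin 0.8 kcal/mol, as far as that range reaches from the median; the margins told here describe the correction's spread, not the reaction energy's accuracy. For this step the coarser estimate is -88.4 kcal/mol, the computed value -88.8 kcal/mol: 0.4 kcal/mol away, inside the coarser rule's margin of 1.1 kcal/mol. Worked with the class's median, -92.9 kcal/mol plus 4.7 kcal/mol comes to -88.2 kcal/mol, 0.6 kcal/mol from the computed -88.8 kcal/mol, inside the class's margin of 0.8 kcal/mol; the nearer estimate is the coarser one.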